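`N[c:6]1o[cH:2][cH:3][c:1]1N`

Take a furan with an amino group on C6 and a second amino group on its neighbour C1: `N[c:6]1o[cH:2][cH:3][c:1]1N>>N[C:6]12O[CH:2]1[CH:3]=[C:1]2N`. The class of this step gathers steps that start from one molecule, drawn from a public data set and recomputed at one level, in each of which, as here, a carbon-carbon bond forms, an aromatic carbon-carbon bond becomes a double bond, two aromatic carbon-carbon bonds become single bonds and two aromatic carbon-oxygen bonds become single bonds. Membership goes by the changing bonds and by which of them share an atom, not by what else the molecule bears; the largest member has 10 non-hydrogen atoms.

What else sits at the reacting atoms? The ring oxygen is bonded to C6 and C2, and C2 and C3 each carry one hydrogen. C6 and C2 share the oxygen as a neighbour and have no direct bond to each other. Which bond is new, then? C6-C2 forms, between the two carbons that hold the oxygen. And the three carbon-carbon bonds of the furan ring? C6-C1 drops to a single bond, C2-C3 drops to a single bond, and C1-C3 rises to a double bond. What do you have at the end? A bicyclic molecule: a four-membered carbon ring of C6, C2, C3 and C1 shares the C6-C2 bond with a three-membered ring of C6, C2 and the oxygen. C6 now bears its amino group, the oxygen, C1 and C2. C2 bears its hydrogen, the oxygen, C6 and C3. C1 and C3 are the two ends of the double bond.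

The two barriers told here count from the minimum at the reactant end of the path; in this class one molecule passes through the saddle point; all at B3LYP-D3(BJ)/def2-SVP in the gas phase, the geometries and harmonic frequencies too. A barrier with zero-point energy is the electronic barrier plus the change in the energy that vibrations retain at absolute zero. -3.0 kcal/mol: that is the correction of this step, whose barrier is 89.8 kcal/mol in electronic energy and 86.8 kcal/mol with zero-point energy. -2.8 kcal/mol is the median correction over 57 of the class's steps, and -3.2 kcal/mol to -2.1 kcal/mol holds four in five of them; the step told here lies inside that range. With 2.8 kcal/mol taken off, the electronic barrier met the barrier with zero-point energy within 0.7 kcal/mol in at least four of five counted steps; the same serves for a further step of the class. Checked on this step itself: 87.0 kcal/mol from the rule, 86.8 kcal/mol from the calculation, a distance of 0.2 kcal/mol, inside the margin.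

How often such an estimate holds was counted on some computed cases of the class; for further cases it may hold less often.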